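Which bonds have to be made and broken in `CC(C)[CH2:8][C:3]1([Se@:7](C)=[O:2])CCC1>>CC(C)[CH:8]=[C:3]1CCC1.C[Se:7][OH:2]`? The step drawn here, read from left to right, is a selenoxide syn elimination. You make one bond, H8-O2, and you break two, H8-C8 and C3-Se7. Now look at the reactant, `CC(C)[CH2:8][C:3]1([Se@:7](C)=[O:2])CCC1`. What sits at C3? C3 is a member of a four-membered carbon ring, and besides its two ring neighbours it bears Se7 and C8. Se7 carries a methyl group and O2, the oxygen drawn with a double bond, and the drawing gives Se7 a defined configuration. And what sits at C8? You find H8, one further hydrogen and an isopropyl group. Where does H8 end up? H8 passes from C8 to O2. C8-C3 rises to a double bond. The alkene product is `CC(C)[CH:8]=[C:3]1CCC1`. What becomes of Se7? Se7 leaves C3 with its methyl group and O2, as `C[Se:7][OH:2]`, where O2 has single bonds to Se7 and the former H8. Nothing was optimised in a solvent model: the gas-phase geometries are kept, and the energy in such a model is computed on them as they are; as its zero a barrier has the reactant at its lowest located minimum; the barriers told here are electronic energies, all at B3LYP-D3(BJ)/def2-SVP. For this step the calculation gives a barrier of 22.3 kcal/mol in a conductor-like polarizable continuum model of acetonitrile and of 21.9 kcal/mol in the SMD (solvation model based on density) continuum model of acetonitrile; that makes a shift of -0.4 kcal/mol. Among the steps counted for the class, 148 in all, the shifts centre on a median of -0.4 kcal/mol, with eight of ten inside -0.7 kcal/mol to -0.1 kcal/mol; this step belongs to those counted and lies within that span. When a further step of the class is taken up, the class's rule gives that step's barrier in the SMD model of acetonitrile as the one in the conductor-like model of acetonitrile less 0.4 kcal/mol, in most cases within 0.3 kcal/mol, the farthest that the span runs from its median; no error of a continuum model is in that margin, only the spread of the shift; at 0.3 kcal/mol the margin is over half of the median's 0.4 kcal/mol: the rule says which way the barrier shifts rather than how far. Put to this step, the rule gives 22.3 kcal/mol less 0.4 kcal/mol, or 21.9 kcal/mol: to the tenth the barrier computed in the SMD model of acetonitrile; had nothing been taken off, 0.4 kcal/mol would lie between the two.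

How often such an estimate holds was counted on some computed cases of the class; for further cases it may hold less often.

On the same geometries the more reliable ωB97M-V/def2-TZVP puts this step's gas-phase barrier 8.2 kcal/mol higher than B3LYP-D3(BJ)/def2-SVP does.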